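In `C/[CH:5]=[CH:3]\O.C[C:1](N)=[C:7](C)[CH3:8]>>C[C:1](N)([C:7](C)=[CH2:8])[CH:5](C)[CH2:3]O` the bonds to make are C1-C5 and H8-C3, and the bond to break is C8-H8. A carbon-carbon bond forms, a carbon-hydrogen bond forms, a carbon-hydrogen bond breaks, a carbon-carbon single bond becomes a double bond and two carbon-carbon double bonds become single bonds: this pattern the step shares with the other members of its class, steps that start from two molecules, all from a public data set, all recomputed alike. The sorting looks at the changing bonds and at which of them share an atom, at nothing beyond in the molecules; the members hold up to 10 non-hydrogen atoms.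

One molecule is the enol `C/[CH:5]=[CH:3]\O`, with four non-hydrogen atoms: a chain of three carbons and a hydroxyl oxygen. Its double bond is C3-C5. C3 carries the hydroxyl group and one hydrogen, and C5 carries a methyl group and one hydrogen. The other molecule is the enamine `C[C:7]([CH3:8])=[C:1](C)N`, with six non-hydrogen atoms, and its double bond is C1-C7. C1 carries the amino group and a methyl group. C7 carries two methyl groups, and C8 is the carbon of one of them, with H8 among its three hydrogens.

The new carbon-carbon bond C1-C5 joins the two molecules, one alkene carbon from each. H8 comes from the methyl carbon C8 and lands on C3, the carbon with the hydroxyl group. C3-C5 drops to a single bond, C1-C7 drops to a single bond, and C8-C7 rises to a double bond. At the saddle point the reacting atoms C1, C7, C8, H8, C3 and C5 form a ring of six atoms.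

What is new in the product `[CH2:8]=[C:7](C)[C:1](C)(N)[CH:5](C)[CH2:3]O`: C1 is a quaternary carbon bearing the amino group, a methyl group, C7 and C5. C5 is now a saturated carbon bonded to C1. C3 is a carbon with two hydrogens beside its hydroxyl group, and C8 is a methylene end.

Counted from the separated molecules: electronic energies, gas phase, geometries from B3LYP-D3(BJ)/def2-SVP throughout. 44.4 kcal/mol at M06-2X/def2-TZVP, 45.2 kcal/mol at ωB97M-V/def2-TZVP: this step's barrier moves by +0.8 kcal/mol between the two. For that change the class's median is +1.1 kcal/mol over 41 steps computed alike; eight of ten lie between +0.5 kcal/mol and +1.5 kcal/mol; this step lies inside that span. In eight of ten or more of these steps the class's median, added to the barrier at M06-2X/def2-TZVP, gave the barrier at ωB97M-V/def2-TZVP to within 0.6 kcal/mol: on a next step of the class computed alike allow for that much. This step itself: 44.4 kcal/mol at M06-2X/def2-TZVP against 45.2 kcal/mol at ωB97M-V/def2-TZVP, 0.8 kcal/mol apart; with the median added 45.5 kcal/mol, 0.3 kcal/mol apart: within the allowance. The 41 steps counted include this step.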